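The forecaster could see the drawing of the step and the list of bonds that change, along with the level and the medium. It could see no number from the calculation. The step as drawn is `C[Se@:8]([CH2:1][C:4](Br)=[CH2:7])=[O:9]>>C[Se:8][O:9][CH2:7][C:4](Br)=[CH2:1]`. As drawn, from left to right, this step is a [2,3]-sigmatropic rearrangement of an allylic sulfoxide or selenoxide (the Mislow-Evans type).

Start with what the drawing itself says. Selenium, Se8, carries a methyl group, the oxygen O9 and the carbon C1. C1 is joined to C4, C4 bears the bromine, and C4 has its double bond to the end carbon C7. In the product, the methyl group is still on selenium, but Se8 now holds O9 by a single bond, and O9 is joined to C7. The C1-Se8 bond breaks and the C7-O9 bond forms. C7-C4 drops to a single bond, C4-C1 rises to a double bond, and Se8-O9 drops to a single bond. The five reacting atoms are Se8, O9, C7, C4 and C1, and they form a ring of five atoms at the transition state.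

The forecaster reasoned that a weak, long carbon-selenium bond and a polarised selenium-oxygen bond would be traded for a carbon-oxygen single bond. It concluded that this should give a low barrier. The forecaster pictured the ring as easy to reach, with a flexible allyl arm and an oxygen that should be a good nucleophile toward C7. The forecaster judged that the bromine on C4 would change the barrier only a little. A central transition state was expected, with the breaking bond stretched past its normal length but still not severed. From a normal carbon-selenium length the forecaster inferred a figure for C1-Se8, and it guessed a figure for C7-O9 as well.

Now the structures from the calculation, beginning with the bond that has to go. The path starts from C1-Se8 measuring 2.04 Å at the reactant end of the path. The optimised saddle point has C1-Se8 measuring 2.49 Å at the transition state. The forecast of 2.40 Å for C1-Se8 turned out 0.09 Å too short, which counts as a hit.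

The oxygen then has to reach the end carbon of the alkene, and the same saddle point holds C7-O9 measuring 2.06 Å. The forecast of 2.10 Å for C7-O9 turned out 0.04 Å too long, which counts as a hit. The finished bond comes out as C7-O9 measuring 1.41 Å at the product end of the path.

Next come the energies of the step. To put figures on them, what follows is electronic energy at ωB97M-V/def2-TZVP on geometries from B3LYP-D3(BJ)/def2-SVP in the gas phase, with each barrier counted from the minimum at the reactant end of the path, wherever nothing else is named. The balance of the whole step is a reaction energy of -14.7 kcal/mol in electronic energy between the minima at the two ends of the path at ωB97M-V/def2-TZVP//B3LYP-D3(BJ)/def2-SVP in the gas phase. For the climb itself the calculation gives a barrier of 17.4 kcal/mol in electronic energy above the minimum at the reactant end of the path at ωB97M-V/def2-TZVP//B3LYP-D3(BJ)/def2-SVP in the gas phase. The blind forecast of 14.0 kcal/mol for the barrier in electronic energy above the minimum at the reactant end of the path at ωB97M-V/def2-TZVP//B3LYP-D3(BJ)/def2-SVP in the gas phase turned out 3.4 kcal/mol too low.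

That leaves the bonding at the saddle point. For this part, the bond orders are of Wiberg's kind, in the IAO basis and the charges are IAO charges, at B3LYP-D3(BJ)/def2-SVP. The two bonds at the ends of the ring stand at a bond order of 0.37 for C7-O9 at the transition state and a bond order of 0.43 for C1-Se8. Inside the allyl unit the computed structure has a bond order of 1.41 for C4-C1 and a bond order of 1.48 for C7-C4. The link between selenium and oxygen shows a bond order of 1.17 for Se8-O9.

The charges are worth reading atom by atom along the ring. Selenium carries 1.09 e on Se8 at the reactant end of the path and 0.76 e on Se8 at the transition state. Its oxygen partner has -0.86 e on O9 at the reactant end of the path and -0.70 e on O9 at the transition state. At the carbon that receives the oxygen we find -0.29 e on C7 at the reactant end of the path and -0.17 e on C7 at the transition state. The carbon that leaves selenium has -0.41 e on C1 at the reactant end of the path and -0.31 e on C1 at the transition state.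

Last comes the question of where the saddle point sits on the path. C7-O9 stands at 35% of its change in bond order, and C1-Se8 stands at 46% of its change in bond order. On average the two forming and breaking bonds stand at 40% of their change in bond order. The calculation assigns this structure a synchronicity of 0.87 at the transition state. The path has a single stage. The blind forecast that the transition state would be central holds: this is a central transition state.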